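In `C1C[C:5](=[CH2:4])[C:9]1=[CH2:2]` a four-membered ring carries two methylene ends: C4 sits on C5, C2 sits on C9, and C5 and C9 are bonded to each other. In `c1coc(C[CH:8]=[O:3])c1` the aldehyde carbon C8 is double-bonded to O3 and carries a methylene group that leads to a furan ring.

What do these two molecules do? The step as drawn is `C1C[C:5](=[CH2:4])[C:9]1=[CH2:2].c1coc(C[CH:8]=[O:3])c1>>c1coc(C[C@H:8]2[CH2:2][C:9]3=[C:5](CC3)[CH2:4][O:3]2)c1`.

As drawn, from left to right, this step is a hetero-Diels-Alder reaction of a diene with a heterodienophile.

Which bonds change? Two bonds form, C2-C8 and C4-O3. C8-O3 drops to a single bond, as do C2-C9 and C5-C4, and C9-C5 rises to a double bond. The reacting atoms form a ring of six atoms at the transition state, on an exo path.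

What barrier would the structures lead one to expect? The forecaster reasoned that the ring would hold the diene ready for cycloaddition at no conformational cost. The forecaster judged the aldehyde a modest dienophile, with no further activating group and no catalyst. One would expect a barrier above that of an activated alkene, and the forecaster thought the ready diene would keep it from being extreme.

What reaction energy would one expect? The forecaster reasoned that trading pi bonds for a new carbon-carbon and a new carbon-oxygen sigma bond should release energy. It thought the strong carbonyl pi bond would make the gain less than in a carbon-only cycloaddition. It also expected the double bond left inside the four-membered ring to cost part of the gain.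

The setting, unless another is named: electronic energy, ωB97M-V/def2-TZVP//B3LYP-D3(BJ)/def2-SVP, the gas phase, with a barrier measured from the separated molecules.

How high is the saddle point? The calculation places it at a 24.3 kcal/mol barrier in electronic energy above the separated molecules at ωB97M-V/def2-TZVP//B3LYP-D3(BJ)/def2-SVP in the gas phase. The blind forecast of 27.0 kcal/mol for the barrier in electronic energy above the separated molecules at ωB97M-V/def2-TZVP//B3LYP-D3(BJ)/def2-SVP in the gas phase turned out 2.7 kcal/mol too high.

What does the kind of energy do to that number? Zero-point energy comes in with a 26.7 kcal/mol barrier in electronic energy with zero-point energy above the separated molecules at ωB97M-V/def2-TZVP//B3LYP-D3(BJ)/def2-SVP in the gas phase. The enthalpy of activation is the enthalpy of the saddle point minus that of the reactants, with thermal terms joined to the zero-point energy. Its value here is a 25.7 kcal/mol barrier in enthalpy above the separated molecules at ωB97M-V/def2-TZVP//B3LYP-D3(BJ)/def2-SVP in the gas phase. Free energy comes next, with a 39.5 kcal/mol barrier in free energy (harmonic, 1 atm) above the separated molecules at ωB97M-V/def2-TZVP//B3LYP-D3(BJ)/def2-SVP in the gas phase. The treatment of the low modes brings a 40.3 kcal/mol barrier in free energy (low modes after Grimme, 1 atm) above the separated molecules at ωB97M-V/def2-TZVP//B3LYP-D3(BJ)/def2-SVP in the gas phase. The standard state is the remaining choice, and it brings a 37.6 kcal/mol barrier in free energy (harmonic, 1 M) above the separated molecules at ωB97M-V/def2-TZVP//B3LYP-D3(BJ)/def2-SVP in the gas phase and a 38.4 kcal/mol barrier in free energy (low modes after Grimme, 1 M) above the separated molecules at ωB97M-V/def2-TZVP//B3LYP-D3(BJ)/def2-SVP in the gas phase.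

What does the level of theory do? With the saddle point and the minima on both sides kept as optimised at B3LYP-D3(BJ)/def2-SVP, the barrier in electronic energy above the separated molecules in the gas phase comes to 18.7 kcal/mol at B3LYP-D3(BJ)/def2-SVP, 26.5 kcal/mol at B3LYP/6-31G(d), 19.1 kcal/mol at PBE0-D3(BJ)/def2-TZVP and 24.3 kcal/mol at ωB97M-V/def2-TZVP. Set against the geometry's own level, going from B3LYP-D3(BJ)/def2-SVP to B3LYP/6-31G(d)//B3LYP-D3(BJ)/def2-SVP, in electronic energy in the gas phase, raises the barrier, counted from the separated molecules, by 7.8 kcal/mol. Going from B3LYP-D3(BJ)/def2-SVP to PBE0-D3(BJ)/def2-TZVP//B3LYP-D3(BJ)/def2-SVP, in electronic energy in the gas phase, moves the barrier, counted from the separated molecules, by 0.4 kcal/mol: the two values count as about the same.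

Where does the step lead? The path ends at a -17.7 kcal/mol reaction energy in electronic energy between the minima at the two ends of the path at ωB97M-V/def2-TZVP//B3LYP-D3(BJ)/def2-SVP in the gas phase. The geometry's own level gives a -14.3 kcal/mol reaction energy in electronic energy between the minima at the two ends of the path at B3LYP-D3(BJ)/def2-SVP in the gas phase. The calculation also yields a -24.7 kcal/mol reaction energy in electronic energy between the separate, relaxed molecules of the two sides at ωB97M-V/def2-TZVP//B3LYP-D3(BJ)/def2-SVP in the gas phase. The blind forecast of -21.0 kcal/mol for the reaction energy in electronic energy between the separate, relaxed molecules of the two sides at ωB97M-V/def2-TZVP//B3LYP-D3(BJ)/def2-SVP in the gas phase turned out 3.7 kcal/mol too high.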